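`CC1(C)[C@@H](C=O)[C@H:6]2[CH:1]=[N:9][C@@H:2]1[N:4]=[N:5]2`

With C6-N5 and N4-C2 to be broken in `CC1(C)[C@@H](C=O)[C@H:6]2[CH:1]=[N:9][C@@H:2]1[N:4]=[N:5]2>>CC1(C)[C@@H](C=O)[CH:6]=[CH:1][N:9]=[CH:2]1.[N:5]#[N:4]`, what does the step make of the bridged reactant, and how high is its barrier?

As drawn, from left to right, this step is a retro-Diels-Alder loss of dinitrogen from the bridged adduct of an azine and an alkene or allene.

The reactant is a bicycle whose two bridgeheads, C6 and C2, each bear one hydrogen. Three bridges of two atoms join them. In the first, N5 is bonded to C6 and N4 to C2, with a double bond between the two nitrogens. In the second, C1 carries one hydrogen, is bonded to C6 and has a double bond to N9, which is bonded to C2. In the third, a carbon with two methyl groups is bonded to C2, and a carbon with a hydrogen and a formyl group is bonded to C6. Loss of C6-N5 and N4-C2 frees N5 and N4 as dinitrogen, and N5-N4 rises to a triple bond. In the remaining molecule, C6-C1 rises to a double bond, C2-N9 rises to a double bond and N9-C1 drops to a single bond. Its one ring has six members: five carbons and N9.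

In this class one molecule passes through the saddle point; level, geometries and harmonic frequencies: B3LYP-D3(BJ)/def2-SVP, gas phase; both barriers count from the reactant at its lowest located minimum.

Zero-point energy is what a molecule's vibrations keep at absolute zero; a barrier takes in its change from starting point to saddle point.

In electronic energy the barrier is 9.3 kcal/mol, with zero-point energy 7.3 kcal/mol: this step's correction comes to -2.0 kcal/mol.

The corrections of 562 counted steps of the class have a median of -1.9 kcal/mol; four fifths lie from -2.0 kcal/mol to -1.7 kcal/mol; the step told here lies at the lower end of that range.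

The class's lesson for a further step: electronic barrier less 1.9 kcal/mol for the barrier with zero-point energy; a margin of 0.2 kcal/mol covered at least four in five counted steps.

Checked on this step itself: 7.4 kcal/mol from the rule, 7.3 kcal/mol from the calculation, a distance of 0.1 kcal/mol, inside the margin.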